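The forecaster saw a formyl group that has to move from one end of a three-carbon unit to the other. The starting aldehyde is `C#CC(C)(C=O)CC`, and with labels on the reacting atoms it reads `CC[C:6](C)([C:3]#[CH:8])[CH:9]=O`. C6 is the quaternary carbon; it carries a methyl group, an ethyl group, the alkyne carbon C3 and the formyl carbon C9. C8 is the terminal alkyne carbon. In the product `CC[C:6](C)=[C:3]=[CH:8][CH:9]=O` the formyl carbon is bonded to C8, and C6, C3 and C8 make up an allene. So C6-C9 breaks and C9-C8 forms, and no other atom changes its neighbours.

From there the forecaster reasoned that the formyl carbon would have to travel along the C6, C3, C8 unit in a single motion. It pictured C9 bound to both ends at the top of the climb. The forecaster thought that orbital symmetry would give such a shift no help. It reasoned that the empty orbital on the carbonyl carbon could steady the bridged arrangement only to a small degree. The forecaster judged the alkyne to be a stiff partner that would have to bend before C8 could reach C9. It expected the alkyl groups on C6 to do next to nothing for the barrier. The forecaster concluded that the barrier should lie in the range it thought typical of thermal shifts of a carbon group of this type.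

On the geometry, the forecaster assumed that breaking and making would run almost evenly, so it expected a central transition state. Both partial bonds should be long, in the forecaster's view. It expected the breaking bond to be the shorter of the two, since it thought the quaternary carbon would let go slowly while the alkyne end would have to come in from further away.

Now to what the calculation gives, beginning with the geometry. At the saddle point the four reacting atoms C6, C3, C8 and C9 form a ring, and the path runs in one stage. The bond being made comes out as C9-C8 measuring 2.00 Å at the transition state, against C9-C8 measuring 1.49 Å at the product end of the path. The blind forecast of 2.22 Å for C9-C8 at the transition state was 0.22 Å too long. The bond being given up starts as C6-C9 measuring 1.54 Å at the reactant end of the path, and the optimised saddle point has C6-C9 measuring 2.06 Å at the transition state. For this second distance, the forecast of 2.15 Å for C6-C9 was 0.09 Å too long, which counts as a hit. Set side by side, C9-C8 at the transition state, 2.00 Å, is shorter than C6-C9, 2.06 Å. The forecaster's guess that the breaking bond would be the shorter of the two does not hold.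

Lengths are one way to look at the partial bonds, and bond orders are another. A word on conventions: charges are IAO charges and bond orders are Wiberg bond orders in the IAO basis, at B3LYP-D3(BJ)/def2-SVP. The saddle point shows C9-C8 with a bond order of 0.41 at the transition state and C6-C9 with a bond order of 0.39. The carbon skeleton underneath has C6-C3 with a bond order of 1.28 and C8-C3 with a bond order of 2.23. Counted as progress, C9-C8 stands at 38% of its change in bond order, and C6-C9 stands at 59% of its change in bond order. By this measure, breaking and making run less evenly than the forecaster assumed, with breaking ahead. Over the pair, the two forming and breaking bonds have made 49% of their change in bond order on average, with a synchronicity of 0.78 at the transition state. As to where the saddle point lies along the path, the blind forecast that the transition state would be central holds: this is a central transition state.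

The charges on the migrating carbon and its target can be read next to their starting values. The formyl carbon goes from C9 with a charge of 0.27 e at the reactant end of the path to C9 with a charge of 0.28 e at the transition state. The alkyne terminus goes from C8 with a charge of -0.23 e at the reactant end of the path to C8 with a charge of -0.27 e at the transition state.

What remains is the energy. Here energies are given in electronic energy at ωB97M-V/def2-TZVP//B3LYP-D3(BJ)/def2-SVP in the gas phase, unless something else is named, and a barrier is counted from the minimum at the reactant end of the path. From aldehyde to allenyl aldehyde the computed path has a -7.3 kcal/mol reaction energy in electronic energy between the minima at the two ends of the path at ωB97M-V/def2-TZVP//B3LYP-D3(BJ)/def2-SVP in the gas phase. The climb to the four-membered saddle point is a barrier in electronic energy above the minimum at the reactant end of the path at ωB97M-V/def2-TZVP//B3LYP-D3(BJ)/def2-SVP in the gas phase that comes to 54.3 kcal/mol. The blind forecast of 44.0 kcal/mol for the barrier in electronic energy above the minimum at the reactant end of the path at ωB97M-V/def2-TZVP//B3LYP-D3(BJ)/def2-SVP in the gas phase was 10.3 kcal/mol too low.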